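I read the drawing before anything else. `c1ccc([C:1]#[N+:6][S-:8])cc1.Clc1cccc([CH:9]=[CH2:5])c1>>Clc1cccc([C@@H:9]2[C:1](c3ccccc3)=[N:6][S:8][CH2:5]2)c1`. In `[S-:8][N+:6]#[C:1]c1ccccc1` a phenyl group sits on C1, C1 is bonded to N6, and S8 stands at the end of the chain. In `[CH2:5]=[CH:9]c1cccc(Cl)c1` C9 bears the 3-chlorophenyl group and C5 is a bare methylene end. I commit to the bond changes. C1-C9 forms. S8-C5 forms. C9-C5 drops to a single bond, and C1-N6 drops from a triple to a double bond. The product is a five-membered ring holding one sulfur and one nitrogen.

Now I compare the members. The phenyl-bearing partner stays the same in all four. Only the group on C9 varies, and that group sits directly on a reacting atom. `[CH2:5]=[CH:9]c1c(F)c(F)c(F)c(F)c1F` puts pentafluorophenyl there. `[CH2:5]=[CH:9]c1cccs1` puts 2-thienyl there. `[CH2:5]=[CH:9]C1CC1` puts cyclopropyl there. I sort them next. Three of the groups are unsaturated rings joined to C9 through a ring carbon: 3-chlorophenyl, pentafluorophenyl and 2-thienyl. The fourth, cyclopropyl, is a saturated ring. The two phenyl rings have six carbons, the thienyl ring has four carbons and one sulfur, and the cyclopropyl ring has three carbons.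

What would a forecaster make of these groups? The forecaster reasoned that a group lowering the empty orbital of the alkene would lower the barrier. Extended conjugation at C9 should help as well. A saturated group doing neither should raise the barrier. The forecaster judged pentafluorophenyl the strongest acceptor and expected the lowest barrier there. The milder 3-chlorophenyl group should come next. The forecaster thought that the electron-rich 2-thienyl group would sit above the chlorinated ring. The cyclopropyl group would offer no real conjugation and should have the highest barrier.

I need energies now. Unless the sentence names something else, read every energy as electronic energy at ωB97M-V/def2-TZVP on geometries from B3LYP-D3(BJ)/def2-SVP in the gas phase and every barrier as measured from the separated molecules.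

Now the ranking. The blind forecast that the barriers would rise in the order the pentafluorophenyl member, the 3-chlorophenyl member, the 2-thienyl member and the cyclopropyl member holds as far as the calculation tells them apart: in rising order of the barrier in electronic energy above the separated molecules at ωB97M-V/def2-TZVP//B3LYP-D3(BJ)/def2-SVP in the gas phase: the pentafluorophenyl member, 4.5 kcal/mol, and the 3-chlorophenyl member, 4.8 kcal/mol, about the same; the 2-thienyl member, 6.8 kcal/mol; the cyclopropyl member, 10.8 kcal/mol. Across the four members the calculation spans a range of 6.3 kcal/mol between the lowest and the highest value of the barrier in electronic energy above the separated molecules at ωB97M-V/def2-TZVP//B3LYP-D3(BJ)/def2-SVP in the gas phase in the series.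

What about the energy of the whole ring closure? I start with a reaction energy for the 3-chlorophenyl member of -51.0 kcal/mol in electronic energy between the separate, relaxed molecules of the two sides at ωB97M-V/def2-TZVP//B3LYP-D3(BJ)/def2-SVP in the gas phase. The five fluorines come with a reaction energy for the pentafluorophenyl member of -50.4 kcal/mol in electronic energy between the separate, relaxed molecules of the two sides at ωB97M-V/def2-TZVP//B3LYP-D3(BJ)/def2-SVP in the gas phase. The thienyl ring brings a reaction energy for the 2-thienyl member of -49.8 kcal/mol in electronic energy between the separate, relaxed molecules of the two sides at ωB97M-V/def2-TZVP//B3LYP-D3(BJ)/def2-SVP in the gas phase. The cyclopropyl ring carries a reaction energy for the cyclopropyl member of -50.6 kcal/mol in electronic energy between the separate, relaxed molecules of the two sides at ωB97M-V/def2-TZVP//B3LYP-D3(BJ)/def2-SVP in the gas phase.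

I turn to the saddle point itself. The bond orders are of Wiberg's kind, in the IAO basis, at B3LYP-D3(BJ)/def2-SVP. The transition state is early in all four members.

I take one bond at a time. For S8-C5 I get this sequence: in rising order of the length of S8-C5 at the transition state: the pentafluorophenyl member, 2.50 Å, and the 2-thienyl member, 2.51 Å, and the 3-chlorophenyl member, 2.51 Å, about the same; the cyclopropyl member, 2.67 Å. The partner bond in the three unsaturated members has C1-C9 measuring 2.27 Å at the transition state of the pentafluorophenyl member, C1-C9 measuring 2.27 Å at the transition state of the 2-thienyl member and C1-C9 measuring 2.26 Å at the transition state of the 3-chlorophenyl member.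

How evenly do the two bonds change? In rising order of the synchronicity at the transition state: the pentafluorophenyl member, 0.85, and the 2-thienyl member, 0.86, and the 3-chlorophenyl member, 0.86, about the same; the cyclopropyl member, 1.00. I want the average progress as well. On average the two forming bonds stand at 35% of their change in bond order at the transition state of the pentafluorophenyl member. On average the two forming bonds stand at 34% of their change in bond order at the transition state of the 2-thienyl member. On average the two forming bonds stand at 34% of their change in bond order at the transition state of the 3-chlorophenyl member.

The cyclopropyl member gets its own look. Its saddle point has C1-C9 measuring 2.25 Å at the transition state of the cyclopropyl member. On average the two forming bonds stand at 30% of their change in bond order. C1-C9 and S8-C5 are about equally far along at the transition state of the cyclopropyl member.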